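Read as drawn, the step `C[S@@:5]([CH2:3][CH:9]=[CH2:6])=[N:4]S(=O)(=O)c1ccc(Cl)cc1>>C[S:5][N:4](S(=O)(=O)c1ccc(Cl)cc1)[CH2:6][CH:9]=[CH2:3]` starts from a sulfur atom, S5, that bears three groups: a methyl group, an allyl chain attached through its methylene carbon C3, and N4, joined to S5 by a drawn double bond. N4 in turn carries a sulfonyl group, whose aryl ring holds a chlorine atom in the para position. The allyl chain runs from C3 to the methine carbon C9 and ends at the terminal methylene carbon C6, with C6-C9 as the drawn double bond of the reactant. S5 is drawn with a defined configuration.

The step drawn here, read from left to right, is a [2,3] rearrangement of an allyl sulfilimine to an N-allyl sulfenamide.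

The new bond is C6-N4, between the nitrogen and the terminal alkene carbon, and C3-S5 breaks in the same step. C6-C9 drops to a single bond, and C9-C3 rises to a double bond. In the product the allyl chain is attached through C6, and C3 is its terminal methylene carbon. N4 now bears single bonds to S5, to C6 and to the sulfonyl sulfur, while S5 is a divalent sulfur bearing the methyl group and N4, with no configuration drawn at it.

On geometries from B3LYP-D3(BJ)/def2-SVP throughout: electronic energies in the gas phase, with barriers from the reactant at its lowest located minimum. At B3LYP/def2-SVP this step's barrier is 12.2 kcal/mol, at B3LYP-D3(BJ)/def2-SVP 10.4 kcal/mol: a move by -1.8 kcal/mol. The median move among 70 steps of its class computed alike is -2.0 kcal/mol; eight of ten are found in the span from -3.3 kcal/mol to -0.8 kcal/mol: this step lies inside that span. The class's median added to the barrier at B3LYP/def2-SVP estimates the barrier at B3LYP-D3(BJ)/def2-SVP for a next step computed alike, 1.3 kcal/mol being the allowance: eight of ten or more of the counted steps lay inside. With nothing added this step's barriers at B3LYP/def2-SVP and at B3LYP-D3(BJ)/def2-SVP lie 1.8 kcal/mol apart; the sum with the median is 10.2 kcal/mol, 0.2 kcal/mol the distance left: within the allowance. This step is not among the 70 steps counted. With the geometries unchanged, a better level, ωB97M-V/def2-TZVP, gives this step a barrier of 19.7 kcal/mol.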